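What can be trusted before any calculation is the drawing, and the drawing comes first. In `COC(=O)[C:3](S(C)(=O)=O)=[N+:9]=[N-:5]` the carbon C3 carries an ester group and a methanesulfonyl group, and it is bonded to N9, which is bonded in turn to the terminal nitrogen N5. In `FC(F)(F)[C:2]#[CH:1]` the triple bond joins C1 and C2: C2 carries the trifluoromethyl group and C1 carries a hydrogen. What has to be known next is which end meets which. The two molecules can join in two ways. On the path called substituted carbon at nitrogen, C3-C1 and N5-C2 form, as drawn in `COC(=O)[C:3](S(C)(=O)=O)=[N+:9]=[N-:5].FC(F)(F)[C:2]#[CH:1]>>COC(=O)[C@@:3]1(S(C)(=O)=O)[N:9]=[N:5][C:2](C(F)(F)F)=[CH:1]1`. On the path called substituted carbon at carbon, C3-C2 and N5-C1 form, as drawn in `COC(=O)[C:3](S(C)(=O)=O)=[N+:9]=[N-:5].FC(F)(F)[C:2]#[CH:1]>>COC(=O)[C@@:3]1(S(C)(=O)=O)[N:9]=[N:5][CH:1]=[C:2]1C(F)(F)F`.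

What should a reader expect from these drawings alone? The forecaster reasoned that C3 would hold the dominant share of the highest filled orbital of the diazo compound. It reasoned that the trifluoromethyl group would leave C1 as the more electrophilic and more accessible end of the triple bond. The forecaster thought that this matching would pair C3 with C1 and N5 with C2. It reasoned that joining C3 to C2 would force two large groupings of substituents together. The forecaster judged that the trifluoromethyl group beside the small nitrogen end would cost little. The forecaster expected that the path forming C3-C1 and N5-C2 would have the lower barrier, and that the gap between the two barriers would be clear.

Energies now have to be defined before anything is weighed: what follows is electronic energy at ωB97M-V/def2-TZVP on geometries from B3LYP-D3(BJ)/def2-SVP in the gas phase, with each barrier counted from the separated molecules, wherever nothing else is named. On the barriers themselves, the blind forecast that the substituted carbon at nitrogen path would have the lower barrier holds: the barrier in electronic energy above the separated molecules at ωB97M-V/def2-TZVP//B3LYP-D3(BJ)/def2-SVP in the gas phase on the substituted carbon at carbon path, 20.8 kcal/mol, is higher than that on the substituted carbon at nitrogen path, 18.6 kcal/mol. As for the size of the separation, the blind forecast of 3.0 kcal/mol for the gap by which the substituted carbon at nitrogen path would lie below the other, both barriers taken in electronic energy above the separated molecules at ωB97M-V/def2-TZVP//B3LYP-D3(BJ)/def2-SVP in the gas phase, came out 0.8 kcal/mol too large, which counts as a hit.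

A sceptic wants the computed result in a sentence of its own. The substituted carbon at nitrogen path is favoured over the substituted carbon at carbon path, of the paths computed, and the barrier in electronic energy above the separated molecules at ωB97M-V/def2-TZVP//B3LYP-D3(BJ)/def2-SVP in the gas phase of the substituted carbon at carbon path lies 2.2 kcal/mol above that of the substituted carbon at nitrogen path.

How can that separation be traced in the structures? The place to look is the saddle point of each path. The calculation has one with lengths of 2.19 Å for C3-C1 and 2.27 Å for N5-C2 at the transition state of the substituted carbon at nitrogen path, and the other with lengths of 2.28 Å for C3-C2 and 2.15 Å for N5-C1 at the transition state of the substituted carbon at carbon path. Distances call for a yardstick, and two terms need defining: by bond order is meant the Wiberg bond order in the IAO basis, by charge the IAO charge, at B3LYP-D3(BJ)/def2-SVP. How far has each path travelled at its saddle point? The transition state is early in both paths. What of the balance between the new bonds? N5-C1 and C3-C2 are about equally far along at the transition state of the substituted carbon at carbon path.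

Do the atoms of the diazo end tell the paths apart? The two paths are about the same in the charge on C3 and the charge on N5, all at the transition state. The two carbons of the triple bond are the next place to look. One saddle point has C1 with a charge of -0.18 e at the transition state of the substituted carbon at nitrogen path and C2 with a charge of -0.12 e. The other has C2 with a charge of -0.13 e at the transition state of the substituted carbon at carbon path and C1 with a charge of -0.15 e.

And the two ring products at the end of these paths, how do they stand? The reaction energy in electronic energy between the separate, relaxed molecules of the two sides at ωB97M-V/def2-TZVP//B3LYP-D3(BJ)/def2-SVP in the gas phase on the substituted carbon at carbon path, -47.9 kcal/mol, is higher than that on the substituted carbon at nitrogen path, -50.3 kcal/mol.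

The last thing to ask is what the barriers look like when the method changes. The barrier in electronic energy above the separated molecules at B3LYP-D3(BJ)/def2-SVP in the gas phase on the substituted carbon at nitrogen path, 13.4 kcal/mol, and that on the substituted carbon at carbon path, 13.3 kcal/mol, are about the same.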